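I start with what is drawn. The chloro member is `Cl/[CH:3]=[CH:4]/[CH:9]=[CH2:6].O=C1NC(=O)[CH:8]=[CH:1]1>>O=C1NC(=O)[C@H:8]2[C@H:3](Cl)[CH:4]=[CH:9][CH2:6][C@@H:1]12`. The methyl member is `C/[CH:3]=[CH:4]/[CH:9]=[CH2:6].O=C1NC(=O)[CH:8]=[CH:1]1>>C[C@@H:3]1[CH:4]=[CH:9][CH2:6][C@H:1]2C(=O)NC(=O)[C@@H:8]12`. The dienophile is the same in both, `O=C1[CH:1]=[CH:8]C(=O)N1`. It is a five-membered ring with a nitrogen between two carbonyl groups. C1 and C8 are its two alkene carbons, and each is bonded to a carbonyl carbon. The diene chain runs C3, C4, C9, C6, with C6 as a bare methylene end.

Now the bonds. C6 is joined to C1 and C3 to C8, so a new six-membered ring closes. C6-C1 forms and C3-C8 forms. C4-C9 rises to a double bond. C3-C4, C6-C9 and C1-C8 each drop to a single bond.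

What differs is one group. C3 carries chlorine in one member and methyl in the other. C3 gains a bond in this step, so the change sits directly on a reacting atom. Nothing else in the two drawings differs.

The forecaster pictured an electron-poor dienophile meeting a substituted diene. The forecaster reasoned that electronics would govern the difference between the two groups. The forecaster expected the methyl group to lift the diene's occupied frontier orbital toward the dienophile's empty orbital. That should strengthen the stabilizing interaction at the transition state. The forecaster judged that the inductive pull of chlorine would outweigh the donation from its lone pairs. The forecaster concluded that the methyl member would have the lower barrier. It expected a gap of the size typical of swapping an alkyl donor for a halogen.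

Unless something else is named, barriers are counted from the separated molecules and given in electronic energy, in the gas phase, at ωB97M-V/def2-TZVP//B3LYP-D3(BJ)/def2-SVP. The members are compared by their exo transition states, and the endo ones are left out. The blind forecast that the methyl member would have the lower barrier holds: the barrier in electronic energy above the separated molecules at ωB97M-V/def2-TZVP//B3LYP-D3(BJ)/def2-SVP in the gas phase for the methyl member, 13.5 kcal/mol, is lower than that for the chloro member, 16.3 kcal/mol. On the size of the gap, the blind forecast of 2.0 kcal/mol for the gap by which the methyl member would lie below the other, both barriers taken in electronic energy above the separated molecules at ωB97M-V/def2-TZVP//B3LYP-D3(BJ)/def2-SVP in the gas phase, came out 0.8 kcal/mol too small, which counts as a hit. Counting from the chloro side, the barrier in electronic energy above the separated molecules at ωB97M-V/def2-TZVP//B3LYP-D3(BJ)/def2-SVP in the gas phase of the chloro member lies 2.8 kcal/mol above that of the methyl member.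

Now I look at each transition state. Bond orders are Wiberg bond orders in the IAO basis and charges are IAO charges, at B3LYP-D3(BJ)/def2-SVP. I take the bonds one at a time. The bond to ask about now is C3-C8, at the atom that carries the group. Then comes C6-C1, at the other end of the diene. I put both to the two members, along with the charges on the atoms they join. The two members are about the same in the share of its change in bond order that C6-C1 has made, the share of its change in bond order that C3-C8 has made, the charge on C6, the charge on C1 and the charge on C8, all at the transition state.

That leaves C3 itself, and I go there directly. At the atom that carries the group, the charge on C3 at the transition state of the chloro member, -0.12 e, is more negative than that at the transition state of the methyl member, -0.06 e. Next I place the saddle point on the path. The transition state is early in both members.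

Then I go to the other end of the path. The products are `O=C1NC(=O)[C@@H]2CC=C[C@@H](Cl)[C@H]12` for chloro and `C[C@@H]1C=CC[C@H]2C(=O)NC(=O)[C@@H]12` for methyl. Both hold the new six-membered ring fused to the five-membered one. For these two ends of the step, the reaction energy in electronic energy between the separate, relaxed molecules of the two sides at ωB97M-V/def2-TZVP//B3LYP-D3(BJ)/def2-SVP in the gas phase for the methyl member, -46.9 kcal/mol, is higher than that for the chloro member, -50.1 kcal/mol.

One comparison of the two barriers remains, and I set it down as it stands. The barrier in electronic energy above the separated molecules at B3LYP-D3(BJ)/def2-SVP in the gas phase for the chloro member, 9.4 kcal/mol, is higher than that for the methyl member, 6.4 kcal/mol.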